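Study notes on this step. The forecaster had the structures, the bonds that change, the level, the medium and what was asked, and it had no number of the calculation. The step as drawn is `C[N:9]=[N+:2]=[N-:4].CC(=O)N(C)C[C:1]#[CH:6]>>CC(=O)N(C)C[c:1]1[n:4][n:2][n:9](C)[cH:6]1`. As drawn, from left to right, this step is a 1,3-dipolar cycloaddition of an azide to an alkyne. Partner A is `C[N:9]=[N+:2]=[N-:4]`, which bears N2, N4 and N9, and partner B is `[CH:6]#[C:1]CN(C)C(C)=O`, which bears C1 and C6.

Reading the drawing: N9 carries the methyl group, N4 is the bare terminal nitrogen of the azide chain, and N2 stands between them. C6 is the terminal alkyne carbon and bears a hydrogen. C1 is the internal alkyne carbon and carries a methylene linked to the amide nitrogen. Two new bonds form, N9-C6 and N4-C1, and the drawn product has a ring of five atoms with N2 in it.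

The forecaster reasoned that the amide group stood one saturated carbon away from C1 and could withdraw only weakly through induction. The forecaster judged the alkyne to be essentially unactivated. It expected poorly matched frontier orbitals and a barrier of the kind that goes with them. The inductive pull of the amide-bearing substituent should lower that barrier slightly, and the open terminal carbon receiving N9 should do the same. On geometry, the forecaster mistook N4 for the more nucleophilic end of the azide, which is in fact the substituted nitrogen, N9. On that mistaken premise, N4's bond to C1 should be somewhat more advanced, and N9 should reach C6 with a longer, less developed contact. Both contacts should stay well above their final ring lengths. The forecaster pictured the alkyne as only partly bent and the azide as only partly kinked. The forecaster weighed the strongly exothermic character of the step against its barrier and concluded that the transition state would be central.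

Now the calculation, starting with energies. Unless the sentence names something else, read every energy as electronic energy at ωB97M-V/def2-TZVP on geometries from B3LYP-D3(BJ)/def2-SVP in the gas phase and every barrier as measured from the complex of the two partners. How high is the step? The barrier in electronic energy above the complex of the two partners in the gas phase, always with the saddle point and the minima on both sides as optimised at B3LYP-D3(BJ)/def2-SVP, comes to 17.7 kcal/mol at B3LYP-D3(BJ)/def2-SVP, 16.8 kcal/mol at B3LYP-D3(BJ)/6-31G(d), 21.2 kcal/mol at M06-2X/6-31G(d), 17.0 kcal/mol at PBE0-D3(BJ)/def2-SVP and 21.7 kcal/mol at ωB97M-V/def2-TZVP. The blind forecast of 26.0 kcal/mol for the barrier in electronic energy above the complex of the two partners at ωB97M-V/def2-TZVP//B3LYP-D3(BJ)/def2-SVP in the gas phase was 4.3 kcal/mol too high. End to end, the step comes to a reaction energy of -73.7 kcal/mol at ωB97M-V/def2-TZVP//B3LYP-D3(BJ)/def2-SVP in the gas phase, in electronic energy, between the minima at the two ends of the path.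

Next, what it costs to deform each molecule into its saddle-point shape. The electronic distortion energy of partner A at B3LYP-D3(BJ)/def2-SVP in the gas phase, 17.7 kcal/mol, is larger than that of partner B, 6.9 kcal/mol. Set against those costs is an electronic interaction energy of -12.3 kcal/mol between the two distorted partners at the transition state at B3LYP-D3(BJ)/def2-SVP in the gas phase. Turning to the orbitals of the two partners, the gap from the HOMO of partner A to the LUMO of partner B at B3LYP-D3(BJ)/def2-SVP, 7.4 eV, is larger than the gap from the HOMO of partner B to the LUMO of partner A at B3LYP-D3(BJ)/def2-SVP, 6.0 eV.

On to the geometry of the saddle point, one contact at a time. The optimised structure has an N9-C6 distance of 2.18 Å at the transition state. The forecast of 2.32 Å for N9-C6 was 0.14 Å too long, which counts as a hit. The remaining contact shows an N4-C1 distance of 2.20 Å. The forecast of 2.18 Å for N4-C1 was 0.02 Å too short, which counts as a hit. For scale, the finished ring has an N9-C6 distance of 1.36 Å at the product end of the path and an N4-C1 distance of 1.36 Å.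

Last question: how far have the bonds come? By bond order is meant the Wiberg bond order in the IAO basis, by charge the IAO charge, at B3LYP-D3(BJ)/def2-SVP. Along the path the bonds change in one stage, and along the path N9-C6 and N4-C1 change together. The calculation reports a synchronicity of 0.97 at the transition state. The new contacts carry N9-C6 with a bond order of 0.28 at the transition state and N4-C1 with a bond order of 0.28. The bonds of the starting molecules stand at N9-N2 with a bond order of 1.48, N2-N4 with a bond order of 2.11 and C6-C1 with a bond order of 2.55. As for progress, the two forming bonds have made 22% of their change in bond order on average. The blind forecast that the transition state would be central does not hold: this is an early transition state.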